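The phenoxy member: `C[C:7]1(C)[CH:5]=[CH:3][C:4](Oc2ccccc2)=[CH:9][S:8]1>>C[C:7](C)=[CH:5]/[CH:3]=[C:4](/Oc1ccccc1)[CH:9]=[S:8]`. The ethyl member: `CC[C:4]1=[CH:9][S:8][C:7](C)(C)[CH:5]=[CH:3]1>>CC/[C:4]([CH:9]=[S:8])=[CH:3]/[CH:5]=[C:7](C)C`.

The two reactions drawn here belong to one class: read from left to right, each is a six-electron ring opening of a 2H-thiopyran, in which the bond from sulfur to the saturated ring carbon breaks, to an open-chain thiocarbonyl compound with a cis middle double bond.

The phenoxy member and the ethyl member share a six-membered ring of five carbon atoms and one sulfur atom, S8. Within this ring, S8 is bonded to C7 and to C9. C7 is the saturated ring carbon and carries two methyl groups; its other ring neighbour is C5. C5-C3 and C4-C9 are the double bonds of the ring, and C3-C4 joins them by a single bond. In both reactions, S8-C7 breaks and the ring opens; no new bond forms between atoms that stand apart in the reactant. S8-C9 rises to a double bond, C7-C5 rises to a double bond and C3-C4 rises to a double bond, while C5-C3 drops to a single bond and C4-C9 drops to a single bond. The one group that differs stands on C4. In the phenoxy member it is a phenyl ring attached through an oxygen atom, and in the ethyl member a two-carbon chain attached through carbon. C4 is an end of C3-C4 and of C4-C9, and it is neither end of the breaking bond: C9 lies between C4 and S8, and C3 and C5 lie between C4 and C7. Each product is an open chain running from S8 through C9, C4, C3 and C5 to C7. S8 is the terminal thiocarbonyl sulfur on C9, C7 is the other terminus with its two methyl groups, and C4 keeps the varied group.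

Two barriers that lie 1.0 kcal/mol or less apart count as too close to call; the numbers compared are barriers at B3LYP-D3(BJ)/def2-SVP in the gas phase; either member's barrier starts from the reactant at its lowest located minimum; no structure is optimised anew for the other kind of energy: geometries and harmonic frequencies are those of B3LYP-D3(BJ)/def2-SVP; a free energy here means 298.15 K and an ideal gas at 1 atm for every molecule. The phenoxy member comes to a barrier of 22.9 kcal/mol in electronic energy, the ethyl member to one of 24.5 kcal/mol; the gap is 1.6 kcal/mol, and the lower barrier is the phenoxy member's. For the phenoxy member the barrier in free energy is 20.6 kcal/mol, for the ethyl member it is 22.8 kcal/mol: the two lie 2.2 kcal/mol apart, and the phenoxy member has the lower barrier. The phenoxy member's barrier moves by -2.3 kcal/mol from electronic energy to free energy, the ethyl member's by -1.7 kcal/mol; taken as the ethyl member's barrier less the phenoxy member's, the gap is +1.6 kcal/mol in electronic energy and +2.2 kcal/mol in free energy, a move of 0.6 kcal/mol. Over 263 counted pairs, made of 242 reactions of this class, a barrier's move has a median size of 1.6 kcal/mol, a gap's move one of 0.2 kcal/mol, and eight of ten gaps move by no more than 0.7 kcal/mol; where the gap is called in electronic energy, in 160 pairs, the order holds in free energy in 150, turns in none and is too close to call in 10; this pair is among those counted. For a further pair of this class, carry the gap over from electronic energy to free energy unchanged and allow 0.7 kcal/mol, which covers eight cases of ten; a single barrier is another matter: its median move, 1.6 kcal/mol, is at least twice the gap's, 0.2 kcal/mol; these numbers are on the change of the kind of energy alone, not on how true the harmonic treatment is. The gap of this pair moves by 0.6 kcal/mol, which lies within the 0.7 kcal/mol of eight in ten; the phenoxy member has the lower barrier in electronic energy and in free energy alike: the order holds.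

How often such an estimate holds was counted on some computed cases of the class; for further cases it may hold less often.

The electronic barriers are better taken from ωB97M-V/def2-TZVP, which on the same geometries gives 31.2 kcal/mol for the phenoxy member and 32.9 kcal/mol for the ethyl member.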